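The ring of five reacting atoms at the saddle point, the ring in which the bonds change, belongs to this reaction: `CC[C:5]#[N+:7][O-:3].C[C:9]1=[CH:1]CCC1=O>>CC[C:5]1=[N:7][O:3][C@H:1]2CCC(=O)[C@@:9]12C`. As drawn, from left to right, this step is a 1,3-dipolar cycloaddition of a nitrile oxide to an alkene.

The nitrile oxide is `CC[C:5]#[N+:7][O-:3]`. Its reacting chain runs from C5 through N7 to O3: C5 carries an ethyl group and is joined to N7 by a triple bond, N7 bears a formal positive charge, and the terminal O3 bears a formal negative charge. The alkene is `C[C:9]1=[CH:1]CCC1=O`, a cyclopentenone, and its double bond, C9-C1, lies in a carbocycle of five atoms. The two alkene carbons differ as drawn. C9 carries a methyl group and is bonded to the carbonyl carbon of the ring. C1 carries one hydrogen and is bonded to a ring methylene group.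

The labels pair the ends of the two molecules: C5 with C9, and O3 with C1. Two bonds form, C5-C9 and O3-C1. C9-C1 drops to a single bond. C5-N7, a triple bond in the nitrile oxide, is drawn as a double bond in the product, `CC[C:5]1=[N:7][O:3][C@H:1]2CCC(=O)[C@@:9]12C`. N7 and O3 remain bonded to each other, and the product carries neither formal charge. New in the product is a second ring, which holds C5, N7, O3, C1 and C9 and shares the C9-C1 bond with the carbocycle of the ketone. C9 now bears four carbon neighbours, among them the methyl group and C5, and C1 bears O3 and its hydrogen; the product is drawn with a defined configuration at these two atoms.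

Counted from the separated molecules; in this class two molecules meet at the saddle point; all at B3LYP-D3(BJ)/def2-SVP in the gas phase, the geometries and harmonic frequencies too. Added here is the change in zero-point energy, the energy that a molecule's vibrations keep even at absolute zero. 6.7 kcal/mol in electronic energy, 7.8 kcal/mol with zero-point energy: a correction of +1.1 kcal/mol. Over 1,460 counted reactions of the class: a median of +0.8 kcal/mol, +0.2 kcal/mol to +1.2 kcal/mol for four in five. A margin of 0.6 kcal/mol around the electronic barrier plus 0.8 kcal/mol took in at least four in five of these reactions: keep it for a further reaction. 6.7 kcal/mol plus 0.8 kcal/mol makes 7.5 kcal/mol; computed: 7.8 kcal/mol; the gap, 0.3 kcal/mol, lies inside the margin.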